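Which barrier belongs to each of the two ways in which the azide `[N-]=[N+]=Nc1cccc(F)c1` can add to the alkene `C=C(C#N)C#N`, and what sets their transition states apart?

Start with the groups on the reacting atoms. In `Fc1cccc([N:7]=[N+:9]=[N-:1])c1` the terminal nitrogen N1 carries the formal negative charge, N9 next to it carries the formal positive charge, and N7 bears the meta-fluorophenyl ring. In `N#C[C:6](C#N)=[CH2:3]` C6 bears both cyano groups, and C3 is a bare methylene end joined to C6 by a double bond. Each molecule thus brings one substituted reacting end and one bare end.

Two pairings are possible. Each forms two new bonds and closes a five-membered ring of C3, C6, N1, N9 and N7, and in each C3-C6 and N7-N9 drop to single bonds. On the substituted carbon at terminal nitrogen path, N7-C3 and N1-C6 form, and the aryl-bearing nitrogen ends up beside the methylene carbon in `N#C[C:6]1(C#N)[CH2:3][N:7](c2cccc(F)c2)[N:9]=[N:1]1`. On the substituted carbon at substituted nitrogen path, N7-C6 and N1-C3 form, and the aryl-bearing nitrogen ends up beside the carbon with the two cyano groups in `N#CC1(C#N)CN=NN1c1cccc(F)c1`.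

From the structures alone, one would expect the filled orbital of the azide to meet the empty orbital of the alkene. The forecaster reasoned that the two cyano groups would pull the empty orbital onto C3. The forecaster reasoned that the filled azide orbital would be weighted toward N7 and that N1 would be the electrophilic end. It reasoned that the best-matched approach would start with N7 bonding to C3. Negative charge would then build on C6 under the two cyano groups, and N1 would close onto that carbon. The forecaster argued that pairing C6 with N7 would press the fluorophenyl ring against the cyano groups. The forecaster expected that the substituted carbon at terminal nitrogen path would have the lower barrier, and it guessed a figure for the gap between the two.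

Now to the calculation. The setting, unless another is named: electronic energy, ωB97M-V/def2-TZVP//B3LYP-D3(BJ)/def2-SVP, the gas phase, with a barrier measured from the separated molecules. The blind forecast that the substituted carbon at terminal nitrogen path would have the lower barrier holds: the barrier in electronic energy above the separated molecules at ωB97M-V/def2-TZVP//B3LYP-D3(BJ)/def2-SVP in the gas phase on the substituted carbon at terminal nitrogen path, 15.9 kcal/mol, is lower than that on the substituted carbon at substituted nitrogen path, 18.3 kcal/mol. On the size of the gap, the blind forecast of 4.0 kcal/mol for the gap by which the substituted carbon at terminal nitrogen path would lie below the other, both barriers taken in electronic energy above the separated molecules at ωB97M-V/def2-TZVP//B3LYP-D3(BJ)/def2-SVP in the gas phase, came out 1.6 kcal/mol too large, which counts as a hit.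

Set side by side, the barrier in electronic energy above the separated molecules at ωB97M-V/def2-TZVP//B3LYP-D3(BJ)/def2-SVP in the gas phase of the substituted carbon at substituted nitrogen path lies 2.4 kcal/mol above that of the substituted carbon at terminal nitrogen path. The substituted carbon at terminal nitrogen path is favoured over the substituted carbon at substituted nitrogen path, of the paths computed.

What remains is the pair of saddle points, taken one at a time, beginning with the new bonds. Bond orders are Wiberg bond orders in the IAO basis, at B3LYP-D3(BJ)/def2-SVP. The optimised structure has lengths of 1.92 Å for N7-C3 and 2.38 Å for N1-C6 at the transition state of the substituted carbon at terminal nitrogen path. N1-C6 at the transition state of the substituted carbon at terminal nitrogen path, 2.38 Å, is longer than N7-C3, 1.92 Å. In terms of bond order, N7-C3 stands at 48% of its change in bond order at the transition state of the substituted carbon at terminal nitrogen path, and N1-C6 stands at 26% of its change in bond order.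

The rival saddle point has lengths of 2.32 Å for N7-C6 and 1.87 Å for N1-C3 at the transition state of the substituted carbon at substituted nitrogen path. N7-C6 at the transition state of the substituted carbon at substituted nitrogen path, 2.32 Å, is longer than N1-C3, 1.87 Å. Its bond orders give the same kind of reading: N7-C6 stands at 24% of its change in bond order at the transition state of the substituted carbon at substituted nitrogen path, and N1-C3 stands at 51% of its change in bond order. At the transition state of the substituted carbon at substituted nitrogen path, N7-C6 is less advanced than N1-C3.

As for the position of the saddle points along the reaction, the transition state is early in both paths.

Now the two products. The reaction energy in electronic energy between the separate, relaxed molecules of the two sides at ωB97M-V/def2-TZVP//B3LYP-D3(BJ)/def2-SVP in the gas phase on the substituted carbon at terminal nitrogen path, -20.4 kcal/mol, and that on the substituted carbon at substituted nitrogen path, -20.2 kcal/mol, are about the same.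

For the geometry's own level, the barrier in electronic energy above the separated molecules at B3LYP-D3(BJ)/def2-SVP in the gas phase on the substituted carbon at terminal nitrogen path, 11.0 kcal/mol, and that on the substituted carbon at substituted nitrogen path, 11.2 kcal/mol, are about the same.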